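`CC[CH:4]=[N+:1]=[N-:6].COC(=O)[C:9]#[C:2]C(F)(F)F`

Let us draw the ring of five atoms in which the bonds change at the saddle point: C4, N1 and N6 come from `CC[CH:4]=[N+:1]=[N-:6]`, C2 and C9 from `COC(=O)[C:9]#[C:2]C(F)(F)F`. In the diazo compound C4 carries the ethyl group and a hydrogen, N1 has the formal positive charge and N6 the negative one. In the alkyne C9 bears the methyl ester group and C2 the trifluoromethyl group. Two bonds form: C4-C9 closes at the carbon end of the diazo unit, and N6-C2 closes at its nitrogen end. Inside the alkyne, C9-C2 drops to a double bond, and C4-N1 drops to a single bond. What we end up with is `CC[C@@H:4]1[N:1]=[N:6][C:2](C(F)(F)F)=[C:9]1C(=O)OC`, with C4 now a stereocentre beside the ester-bearing carbon.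

The geometries of the saddle point and of the minima on both sides come from B3LYP-D3(BJ)/def2-SVP; each of the other levels is a single point on those structures. Before we write any energy on the board, the convention: unless something else is named, an energy here is an electronic energy at B3LYP-D3(BJ)/def2-SVP in the gas phase, and a barrier is counted from the separated molecules.

How high is the climb, and how does that number depend on the level we name beside it? We take the shifts to begin with, one level after another. Staying with the same family of levels, set against B3LYP-D3(BJ)/def2-SVP, B3LYP/6-31G(d)//B3LYP-D3(BJ)/def2-SVP raises the barrier, counted from the separated molecules, by 6.5 kcal/mol, both in electronic energy in the gas phase. The part played by the dispersion term is a separate matter: at B3LYP-D3(BJ)/def2-SVP, in electronic energy, the D3(BJ) dispersion term lowers the barrier, counted from the separated molecules, by 7.6 kcal/mol. With the other basis set, set against B3LYP-D3(BJ)/def2-SVP, B3LYP-D3(BJ)/def2-TZVP//B3LYP-D3(BJ)/def2-SVP raises the barrier, counted from the separated molecules, by 2.5 kcal/mol, both in electronic energy in the gas phase. Then come the two remaining levels. Set against B3LYP-D3(BJ)/def2-SVP, M06-2X/6-31G(d)//B3LYP-D3(BJ)/def2-SVP raises the barrier, counted from the separated molecules, by 1.3 kcal/mol, both in electronic energy in the gas phase. Set against B3LYP-D3(BJ)/def2-SVP, M06-2X/def2-TZVP//B3LYP-D3(BJ)/def2-SVP raises the barrier, counted from the separated molecules, by 4.2 kcal/mol, both in electronic energy in the gas phase.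

Now the barriers themselves. At the geometry's own level the calculation finds a barrier of 0.8 kcal/mol in electronic energy above the separated molecules at B3LYP-D3(BJ)/def2-SVP in the gas phase. In the same order as above, we write down a barrier of 7.3 kcal/mol in electronic energy above the separated molecules at B3LYP/6-31G(d)//B3LYP-D3(BJ)/def2-SVP in the gas phase. Beside it stands a barrier of 8.4 kcal/mol in electronic energy above the separated molecules at B3LYP/def2-SVP//B3LYP-D3(BJ)/def2-SVP in the gas phase. Next on the board is a barrier of 3.3 kcal/mol in electronic energy above the separated molecules at B3LYP-D3(BJ)/def2-TZVP//B3LYP-D3(BJ)/def2-SVP in the gas phase. The single points that remain yield a barrier of 2.1 kcal/mol in electronic energy above the separated molecules at M06-2X/6-31G(d)//B3LYP-D3(BJ)/def2-SVP in the gas phase and a barrier of 5.0 kcal/mol in electronic energy above the separated molecules at M06-2X/def2-TZVP//B3LYP-D3(BJ)/def2-SVP in the gas phase.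

What does closing the ring release? The geometry's own level has a -63.9 kcal/mol reaction energy in electronic energy between the separate, relaxed molecules of the two sides at B3LYP-D3(BJ)/def2-SVP in the gas phase. The next entry is a -57.6 kcal/mol reaction energy in electronic energy between the separate, relaxed molecules of the two sides at B3LYP/6-31G(d)//B3LYP-D3(BJ)/def2-SVP in the gas phase. Under it we put a -54.7 kcal/mol reaction energy in electronic energy between the separate, relaxed molecules of the two sides at B3LYP/def2-SVP//B3LYP-D3(BJ)/def2-SVP in the gas phase. Then we have a -57.1 kcal/mol reaction energy in electronic energy between the separate, relaxed molecules of the two sides at B3LYP-D3(BJ)/def2-TZVP//B3LYP-D3(BJ)/def2-SVP in the gas phase. The row ends with a -70.1 kcal/mol reaction energy in electronic energy between the separate, relaxed molecules of the two sides at M06-2X/6-31G(d)//B3LYP-D3(BJ)/def2-SVP in the gas phase and a -61.8 kcal/mol reaction energy in electronic energy between the separate, relaxed molecules of the two sides at M06-2X/def2-TZVP//B3LYP-D3(BJ)/def2-SVP in the gas phase.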